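The anion `CN(C)C(=O)C[CH2:5][C:2]([N-:6][O:4][C:9](C)=O)=[O:1]` carries its formal negative charge on N6, and N6 has two neighbours. One is the carbonyl carbon C2, which also bears O1 and the methylene carbon C5. The other is O4, which is joined to the acetyl group through C9. The dimethylamide group stands at the end of the chain beyond C5, one methylene further on. The step as drawn is `CN(C)C(=O)C[CH2:5][C:2]([N-:6][O:4][C:9](C)=O)=[O:1]>>C[C:9](=O)[O-:4].CN(C)C(=O)C[CH2:5][N:6]=[C:2]=[O:1]`. As drawn, from left to right, this step is a Lossen rearrangement of an O-acyl hydroxamate anion to an isocyanate and a carboxylate ion. Comparing the two sides, C5-N6 forms, while C5-C2 and N6-O4 break. C5 thus passes from C2 to N6, and O4 leaves with the acetyl group as a separate anion. C2-N6 rises to a double bond, and C2 ends up between N6 and O1. Three questions are open. Do the three bonds change at one pace, or does one of them move ahead of the others? Where does the negative charge on the nitrogen go? How high is the climb?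

The calculation locates a saddle point with a single imaginary frequency of 519i cm-1. Its structure has lengths of 2.05 Å for C5-N6 and 1.73 Å for C5-C2 and 2.19 Å for N6-O4 at the transition state. For comparison, the two breaking bonds begin with C5-C2 at 1.53 Å at the reactant end of the path and N6-O4 at 1.46 Å, and the new bond ends with C5-N6 at 1.44 Å at the product end of the path. To put a measure on the progress of each bond, a bond order is needed: the charges are IAO charges and the bond orders are of Wiberg's kind, in the IAO basis, at B3LYP-D3(BJ)/ma-def2-SVP (with p functions on hydrogen). N6-O4 has made 75% of its change in bond order at the transition state, C5-C2 has made 41% of its change in bond order and C5-N6 has made 30% of its change in bond order. Of the two breaking bonds, the bond order of C5-C2 at the transition state, 0.57, is larger than that of N6-O4, 0.23. As for the sequence, along the path N6-O4 changes before C5-N6, and along the path N6-O4 changes before C5-C2. The three forming and breaking bonds have made 49% of their change in bond order on average at the transition state, and this is a central transition state. The path has a single stage.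

The charges trace the path of the electrons between the two ends of this stretch. The nitrogen atom has -0.41 e on N6 at the reactant end of the path and then -0.29 e on N6 at the transition state. The departing oxygen has -0.28 e on O4 at the reactant end of the path and then -0.60 e on O4 at the transition state.

That leaves the height of the saddle point and the place where the step ends. Unless something else is named, an energy here is an electronic energy at ωB97M-V/def2-TZVP on geometries from B3LYP-D3(BJ)/ma-def2-SVP (with p functions on hydrogen) in a conductor-like polarizable continuum model of water and a barrier is counted from the reactant at its lowest located minimum; the geometries were optimised in that medium too. The calculation gives a 31.6 kcal/mol barrier in electronic energy above the reactant at its lowest located minimum at ωB97M-V/def2-TZVP//B3LYP-D3(BJ)/ma-def2-SVP (with p functions on hydrogen) in a conductor-like polarizable continuum model of water. The step closes with a reaction energy that comes to -26.5 kcal/mol in electronic energy between the separate, relaxed molecules of the two sides at ωB97M-V/def2-TZVP//B3LYP-D3(BJ)/ma-def2-SVP (with p functions on hydrogen) in a conductor-like polarizable continuum model of water.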